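The bonds to account for in `O=C(C(F)(F)F)/[CH:5]=[CH:1]/[O:6][CH2:2][C:8]#[CH:7]>>O=C(C(F)(F)F)[C@@H:5]([CH:7]=[C:8]=[CH2:2])[CH:1]=[O:6]` are C5-C7, which has to be made, and O6-C2, which has to be broken. The step drawn here, read from left to right, is a propargyl Claisen-type [3,3]-sigmatropic rearrangement to an allene.

The molecule on the left is an open-chain enol ether. Its oxygen, O6, is attached to C1 of the alkene C5-C1 and to the methylene carbon C2. C1 carries one hydrogen. C5 also carries one hydrogen, along with a trifluoroacetyl group, a ketone carbonyl bearing a trifluoromethyl group. C2 is bonded to C8, and C8 is triply bonded to C7, which carries one hydrogen at the end of the alkyne. Counting from C5 through C1, O6, C2 and C8 gives a chain of six atoms with C7 at its far end.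

The molecule on the right is a ketone and an aldehyde in one. C5 holds four different groups and is drawn as a stereocentre: its hydrogen, the trifluoroacetyl group, the formyl group made up of C1 and O6, and the allene C7, C8, C2, with C2 as the methylene end. C5-C1 drops to a single bond, while C1-O6 and C2-C8 each rise to a double bond. C8-C7 is triple on the left and double on the right.

The comparison is of electronic energies in the gas phase; by reaction energy is meant the difference between the reactant and the product, each at its lowest located minimum; the geometries come from B3LYP-D3(BJ)/def2-SVP and stay the same at both levels. This step's reaction energy is -8.9 kcal/mol at M06-2X/def2-TZVP and -12.2 kcal/mol at ωB97M-V/def2-TZVP; that is a shift of -3.3 kcal/mol. Within the class, over 197 counted steps, the median shift is -3.1 kcal/mol and eight of ten fall between -3.8 kcal/mol and -2.7 kcal/mol; this step is among those counted and lies inside that span. On a further step of the class, the estimate of the reaction energy at ωB97M-V/def2-TZVP is the value at M06-2X/def2-TZVP less 3.1 kcal/mol, give or take 0.7 kcal/mol, that span's farthest reach from its median; the margin is on the shift between the two levels alone, not on how accurate either level is. On this step: -8.9 kcal/mol less 3.1 kcal/mol gives -12.0 kcal/mol; the value computed at ωB97M-V/def2-TZVP is -12.2 kcal/mol, a gap of 0.2 kcal/mol, inside the margin.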